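`[N-:4]=[N+:8]=[O:7].O=C(Oc1ccccc1)[CH:1]=[CH2:9]>>O=C(Oc1ccccc1)[C@H:1]1[N:4]=[N:8][O:7][CH2:9]1`

`[N-:4]=[N+:8]=[O:7].CC(C)OC(=O)[CH:1]=[CH2:9]>>CC(C)OC(=O)[C@H:1]1[N:4]=[N:8][O:7][CH2:9]1`

Taken from left to right as drawn, the one reaction is a 1,3-dipolar cycloaddition of nitrous oxide to an alkene and so is the other.

The phenyl member and the isopropyl member share one left-hand molecule: nitrous oxide, a chain of three atoms with N8 in the middle, N4 at one end and O7 at the other, drawn with a positive charge on N8 and a negative charge on N4. The second left-hand molecule in each is an alkene, with a bare methylene carbon, C9, at one end and C1, which carries an ester group, at the other. On the right-hand side of each stands a single molecule, a five-membered ring of C1, N4, N8, O7 and C9. That side has two bonds the left-hand side lacks: O7-C9 forms, and N4-C1 forms. O7-N8 drops to a single bond, and C9-C1 drops to a single bond. The drawn charges on N4 and N8 are gone. The one changed group lies at the outer end of the ester: the phenyl member has a phenyl group on the ester's single-bonded oxygen, and the isopropyl member has an isopropyl group there. C1 carries the carbonyl carbon, that carbon carries this oxygen, and this oxygen carries the group. On both sides, then, the group sits further off from the atoms whose bonds change, neither on such an atom nor next to one.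

Right-hand side less left-hand side, taken between the separate, relaxed molecules of the two sides: that is either member's reaction energy; lower means more negative or less positive, and a lower member is named only where the two differ by more than 1.0 kcal/mol; the level B3LYP-D3(BJ)/def2-SVP and the gas phase are common to the four reaction energies; neither kind of energy has structures of its own: structures and harmonic frequencies are those of B3LYP-D3(BJ)/def2-SVP; free energy is meant at 298.15 K, with each molecule as an ideal gas at 1 atm; where two molecules become one, the free motion of two is traded for vibration in one, and the entropy so lost puts the reaction energy in free energy above the electronic one. The reaction energies in electronic energy are -2.7 kcal/mol (the phenyl member) and -3.8 kcal/mol (the isopropyl member); the difference comes to 1.1 kcal/mol, and the lower value belongs to the isopropyl member. In free energy, 10.9 kcal/mol is computed as the reaction energy of the phenyl member, 10.0 kcal/mol as that of the isopropyl member: a difference of 0.9 kcal/mol, too close to call. The difference, the isopropyl member's reaction energy less the phenyl member's, is what a formal exchange would cost or give: the isopropyl member's reaction forwards together with the phenyl member's backwards. The phenyl member's reaction energy shifts by +13.6 kcal/mol between electronic energy and free energy; the isopropyl member's shifts by +13.8 kcal/mol; that takes the difference from -1.1 kcal/mol to -0.9 kcal/mol: a change of 0.2 kcal/mol. In this class, where 104 pairs of 119 reactions are counted, the median sizes are 14.4 kcal/mol for the shift of a reaction energy and 0.5 kcal/mol for the change of a difference; in eight pairs out of ten the change stays at 1.0 kcal/mol or less; ranking is possible in electronic energy for 76 pairs: in free energy the ranking comes out the same in 69, opposite in none, too close to call in 7; this pair was itself counted. Given a further pair from this class, no correction is applied: the difference in electronic energy is taken over in free energy, and eight times out of ten that misses by 1.0 kcal/mol or less; in 69 of the 76 ranked pairs the lower member stays the same; one reaction energy alone shifts by 14.4 kcal/mol in the median, at least double the 0.5 kcal/mol of a difference; whether the harmonic treatment is right in itself, these counts do not say. Carried over unchanged, this pair's difference would be off by 0.2 kcal/mol, within the 1.0 kcal/mol allowed; the isopropyl member lies lower in electronic energy, while in free energy no lower member can be named.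

How often such an estimate holds was counted on some computed cases of the class; for further cases it may hold less often.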